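The ring in which the bonds change has six atoms at the saddle point, four carbons and two hydrogens, and it belongs to the reaction `N[C:5](O)=[CH2:1].C[CH:8](C)[CH3:2]>>C[C:8](C)=[CH2:2].N[CH:5](O)[CH3:1]`. This step is classed by the bonds that change in it: two carbon-hydrogen bonds form, two carbon-hydrogen bonds break, a carbon-carbon single bond becomes a double bond and a carbon-carbon double bond becomes a single bond; the other members are steps that start from two molecules, taken from a public data set and computed anew, that share this pattern. The sorting looks at the changing bonds and at which of them share an atom, at nothing beyond in the molecules; the members hold up to 10 non-hydrogen atoms.

One reactant, `N[C:5](O)=[CH2:1]`, is an enol. Its C5 bears an amino group, a hydroxyl group and no hydrogen, and its C1 is a methylene end joined to C5 by the double bond. The other reactant, `C[CH:8](C)[CH3:2]`, is isobutane. Its central carbon C8 bears a single hydrogen, H8, along with two methyl groups and a further methyl carbon, C2; H2 is one of the three hydrogens on C2. Neither molecule carries a formal charge. The H8-C8 bond breaks and the C5-H8 bond forms, which places the hydrogen of the central carbon of isobutane on the carbon of the enol that bears nitrogen and oxygen. The H2-C2 bond breaks and the C1-H2 bond forms, which places a hydrogen of a methyl carbon on the methylene end. The C5-C1 bond drops to a single bond and the C8-C2 bond rises to a double bond. The two molecules that result are isobutene, `[CH2:2]=[C:8](C)C`, in which C8 bears the two methyl groups and C2 is a methylene end, and an amino alcohol, `[CH3:1][CH:5](N)O`, in which C5 bears the amino group, the hydroxyl group and the former H8, and C1 is a methyl carbon holding the former H2.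

B3LYP-D3(BJ)/def2-SVP for energies, geometries and harmonic frequencies alike, ideal gases at 298.15 K and 1 atm each; in this class two molecules meet at the saddle point, and barriers count from the separated molecules. To the electronic barrier are added the changes in zero-point energy and thermal enthalpy and the entropy term, which is minus the temperature times the change in entropy. This step has an electronic barrier of 52.3 kcal/mol; in free energy it stands at 59.8 kcal/mol: a correction of +7.5 kcal/mol. At the saddle point the two partners travel and tumble as one body; the free motion that is lost shows in the entropy term, +11.7 kcal/mol by itself. 74 steps of the class are counted: their median correction is +8.1 kcal/mol, and four of five run from +7.2 kcal/mol to +9.0 kcal/mol; this step's correction lies inside that range. To estimate a further step of this class, add 8.1 kcal/mol to its electronic barrier and expect to be within 0.9 kcal/mol, as for at least four in five counted steps. On this step the rule predicts 60.4 kcal/mol, the calculation finds 59.8 kcal/mol, 0.6 kcal/mol away, inside the margin. This step's electronic barrier is better taken from ωB97M-V/def2-TZVP, which on the same geometries gives 61.2 kcal/mol.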